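Question: in the step `CC(C)[C:8](=[CH2:9])[CH2:5][O:6][S@:1](C)=O>>CC(C)[C:8]([CH2:9][S@@:1](C)(=O)=[O:6])=[CH2:5]`, what stands on each side, and which bonds change between the labelled atoms?

C9-S1 has to be made and C5-O6 has to be broken. As drawn, from left to right, this step is a [2,3] rearrangement of an allyl sulfinate to an allyl sulfone.

On the reactant side, S1 carries a methyl group and a doubly bonded oxygen, and its single bond to O6 links it to the methylene carbon C5. C5 is bonded to C8, which carries an isopropyl group and a double bond to the methylene end C9. On the product side, S1 is the sulfur of a sulfone, and it carries the methyl group, the oxygen O6, a second oxygen and the carbon C9. O6-S1 rises to a double bond, which gives S1 two doubly bonded oxygens. C9-C8 drops to a single bond, and C9 stands as a methylene link between S1 and C8. C8-C5 rises to a double bond, with C5 as the methylene end of the alkene in the product.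

Only the level of the energy changes: the geometries are those of B3LYP-D3(BJ)/def2-SVP; electronic energies in the gas phase are used throughout; reaction energies are differences between the reactant and the product, each at its lowest located minimum. At B3LYP-D3(BJ)/def2-SVP this step's reaction energy is 1.9 kcal/mol; at B3LYP-D3(BJ)/def2-TZVP it is -13.0 kcal/mol: a shift of -14.9 kcal/mol; so the reaction energy changes sign with the level. For this class (97 counted steps), shifts run from -15.4 kcal/mol to -13.2 kcal/mol in eight cases of ten, with a median of -14.5 kcal/mol; among those counted, this step lies inside that span. For a further step in this class, its reaction energy at B3LYP-D3(BJ)/def2-SVP less 14.5 kcal/mol stands for the one at B3LYP-D3(BJ)/def2-TZVP, give or take 1.3 kcal/mol, that span's farthest reach from its median; that margin is on the change of level alone. On this step: 1.9 kcal/mol less 14.5 kcal/mol gives -12.6 kcal/mol; the calculation at B3LYP-D3(BJ)/def2-TZVP has -13.0 kcal/mol, a gap of 0.4 kcal/mol, inside the margin.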